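`Fc1ccccc1[CH2:3][C:5](=[O:4])[N-:1][Br:2]`

Let us start at the board with the anion as drawn. N1 carries the negative charge and the bromine Br2, and it is bonded to the carbonyl carbon C5. C5 holds O4 and the methylene carbon C3, and C3 carries a phenyl ring with fluorine in the ortho position. On the board we write `Fc1ccccc1[CH2:3][C:5](=[O:4])[N-:1][Br:2]>>Fc1ccccc1[CH2:3][N:1]=[C:5]=[O:4].[Br-:2]`. As drawn, from left to right, this step is a Hofmann rearrangement of an N-haloamide anion to an isocyanate and a halide ion. Comparing the two sides, we see that C3-N1 forms, C3-C5 and N1-Br2 break, and C5-N1 rises to a double bond. The right side shows an isocyanate and a free bromide.

What should we make of that from the structures alone? The forecaster pictured a single motion in which C3 migrates from C5 to N1 as bromide leaves. The forecaster reasoned that the anion on nitrogen should supply the push. The forecaster argued that a benzylic carbon should migrate well because the ring could help carry partial positive charge on C3. It thought the ortho fluorine would weaken that help slightly. One would expect bromide to leave readily, and the continuum should stabilise the departing anion. The forecaster concluded that the benzylic group should bring the barrier down somewhat. For the far end, the forecaster reasoned that the step should run downhill. It argued that a weak nitrogen-bromine bond would be given up for a strong carbon-nitrogen double bond and a solvated bromide.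

Now we need one convention on the board: what follows is electronic energy at ωB97M-V/def2-TZVP on geometries from B3LYP-D3(BJ)/ma-def2-SVP (with p functions on hydrogen) in a conductor-like polarizable continuum model of water wherever nothing else is named, with each barrier counted from the reactant at its lowest located minimum; the geometries were optimised in that medium too. For the saddle point the calculation finds a barrier of 20.0 kcal/mol in electronic energy above the reactant at its lowest located minimum at ωB97M-V/def2-TZVP//B3LYP-D3(BJ)/ma-def2-SVP (with p functions on hydrogen) in a conductor-like polarizable continuum model of water. The blind forecast of 18.0 kcal/mol for the barrier in electronic energy above the reactant at its lowest located minimum at ωB97M-V/def2-TZVP//B3LYP-D3(BJ)/ma-def2-SVP (with p functions on hydrogen) in a conductor-like polarizable continuum model of water lies 2.0 kcal/mol under the calculated value and counts as a hit.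

We keep the saddle point and change the kind of energy, one term at a time. The first correction gives a barrier of 18.2 kcal/mol in electronic energy with zero-point energy above the reactant at its lowest located minimum at ωB97M-V/def2-TZVP//B3LYP-D3(BJ)/ma-def2-SVP (with p functions on hydrogen) in a conductor-like polarizable continuum model of water. Next on the board comes a barrier of 18.5 kcal/mol in enthalpy above the reactant at its lowest located minimum at ωB97M-V/def2-TZVP//B3LYP-D3(BJ)/ma-def2-SVP (with p functions on hydrogen) in a conductor-like polarizable continuum model of water. Then we write a barrier of 17.8 kcal/mol in free energy (harmonic, 1 atm) above the reactant at its lowest located minimum at ωB97M-V/def2-TZVP//B3LYP-D3(BJ)/ma-def2-SVP (with p functions on hydrogen) in a conductor-like polarizable continuum model of water. The treatment of low modes after Grimme gives each vibration an entropy between that of a harmonic oscillator and that of a free rotor, closer to the rotor the softer the vibration, while zero-point energy and enthalpy stay harmonic. That treatment brings a barrier of 17.8 kcal/mol in free energy (low modes after Grimme, 1 atm) above the reactant at its lowest located minimum at ωB97M-V/def2-TZVP//B3LYP-D3(BJ)/ma-def2-SVP (with p functions on hydrogen) in a conductor-like polarizable continuum model of water. Switching the standard state in the harmonic entry gives a barrier of 17.8 kcal/mol in free energy (harmonic, 1 M) above the reactant at its lowest located minimum at ωB97M-V/def2-TZVP//B3LYP-D3(BJ)/ma-def2-SVP (with p functions on hydrogen) in a conductor-like polarizable continuum model of water. With both changes at once we reach a barrier of 17.8 kcal/mol in free energy (low modes after Grimme, 1 M) above the reactant at its lowest located minimum at ωB97M-V/def2-TZVP//B3LYP-D3(BJ)/ma-def2-SVP (with p functions on hydrogen) in a conductor-like polarizable continuum model of water.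

Now we leave the geometries alone and put the same points to other functionals. On the geometries optimised at B3LYP-D3(BJ)/ma-def2-SVP (with p functions on hydrogen), the saddle point's and those of the minima on both sides, the barrier in electronic energy above the reactant at its lowest located minimum in a conductor-like polarizable continuum model of water comes to 15.7 kcal/mol at B3LYP-D3(BJ)/ma-def2-SVP (with p functions on hydrogen), 14.1 kcal/mol at B3LYP-D3(BJ)/def2-TZVP, 19.3 kcal/mol at M06-2X/def2-TZVP, 17.8 kcal/mol at PBE0-D3(BJ)/def2-TZVP and 20.0 kcal/mol at ωB97M-V/def2-TZVP.

Last, we ask what each continuum does to the barrier. Going from the gas phase to a conductor-like polarizable continuum model of water at B3LYP-D3(BJ)/ma-def2-SVP (with p functions on hydrogen), both on the geometries optimised in a conductor-like polarizable continuum model of water, in electronic energy, lowers the barrier, counted from the reactant at its lowest located minimum, by 3.1 kcal/mol. For a second medium, going from the gas phase to a conductor-like polarizable continuum model of dichloromethane at B3LYP-D3(BJ)/ma-def2-SVP (with p functions on hydrogen), both on the geometries optimised in a conductor-like polarizable continuum model of water, in electronic energy, lowers the barrier, counted from the reactant at its lowest located minimum, by 2.4 kcal/mol. For a third, going from the gas phase to a conductor-like polarizable continuum model of acetonitrile at B3LYP-D3(BJ)/ma-def2-SVP (with p functions on hydrogen), both on the geometries optimised in a conductor-like polarizable continuum model of water, in electronic energy, lowers the barrier, counted from the reactant at its lowest located minimum, by 3.0 kcal/mol.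

Where does the step lead? The path ends with a reaction energy of -38.3 kcal/mol in electronic energy between the minima at the two ends of the path at ωB97M-V/def2-TZVP//B3LYP-D3(BJ)/ma-def2-SVP (with p functions on hydrogen) in a conductor-like polarizable continuum model of water. The optimising level reaches a reaction energy of -40.3 kcal/mol in electronic energy between the minima at the two ends of the path at B3LYP-D3(BJ)/ma-def2-SVP (with p functions on hydrogen) in a conductor-like polarizable continuum model of water. The separate molecules come to a reaction energy of -35.2 kcal/mol in electronic energy between the separate, relaxed molecules of the two sides at ωB97M-V/def2-TZVP//B3LYP-D3(BJ)/ma-def2-SVP (with p functions on hydrogen) in a conductor-like polarizable continuum model of water. The blind forecast of -40.0 kcal/mol for the reaction energy in electronic energy between the separate, relaxed molecules of the two sides at ωB97M-V/def2-TZVP//B3LYP-D3(BJ)/ma-def2-SVP (with p functions on hydrogen) in a conductor-like polarizable continuum model of water lies 4.8 kcal/mol under the calculated value.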